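`CC[C:5](=[O:7])/[CH:9]=[C:8](/C)[O:3][C:1](=O)c1cc(F)cc(F)c1`

O7-C1 has to form and O3-C1 has to break, which moves the acyl carbon C1 from one oxygen to the other. Notes for later, with the whole change written out: `CC[C:5](=[O:7])/[CH:9]=[C:8](/C)[O:3][C:1](=O)c1cc(F)cc(F)c1>>CC/[C:5]([O:7][C:1](=O)c1cc(F)cc(F)c1)=[CH:9]/[C:8](C)=[O:3]`.

The reactant is `CC[C:5](=[O:7])/[CH:9]=[C:8](/C)[O:3][C:1](=O)c1cc(F)cc(F)c1`. Walking along the chain from the left, an ethyl group sits on C5, a ketone carbon whose carbonyl oxygen is O7. C5 is joined to C9, which carries one hydrogen, and C9 is double-bonded to C8. C8 carries a methyl group and O3. O3 is the ester oxygen that links this chain to C1. C1 has a carbonyl oxygen of its own and a phenyl ring with two fluorine atoms, each meta to the ring carbon attached to C1. So the reactant holds a ketone and an aromatic ester, joined through a carbon-carbon double bond.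

In the chain, four bonds change their order: C5-C9 rises to a double bond, C8-O3 rises to a double bond, O7-C5 drops to a single bond, and C9-C8 drops to a single bond.

The product is `CC/[C:5]([O:7][C:1](=O)c1cc(F)cc(F)c1)=[CH:9]/[C:8](C)=[O:3]`, an isomer of the reactant. The ketone and the ester have traded ends of the chain. The ethyl group stays on C5, which now bears the ester oxygen O7 and is double-bonded to C9. The methyl group stays on C8, which is now the ketone carbon, with O3 as its carbonyl oxygen. C9 still carries its one hydrogen. The difluorophenyl ring stays on C1, and C1 keeps its carbonyl oxygen, so the whole acyl unit arrives on O7 intact. In the reactant the ester oxygen stands on the carbon with the methyl group; in the product it stands on the carbon with the ethyl group.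

As drawn, this reaction is a 1,5-shift of an acyl group between the two oxygens of an enol ester of a 1,3-dicarbonyl compound; a card of that class is counted over 35 such reactions that we have computed ourselves, each with a path that joins its two ends; all of them start from an enol formate, acetate or other ester formed at the acetyl group of a 1,3-diketone, or an enol acetate formed at the formyl group of a 3-oxoaldehyde, and have 14 to 23 non-hydrogen atoms in all; this reaction, of which the same holds, is not among them. The level is ωB97M-V/def2-TZVP//B3LYP-D3(BJ)/def2-SVP in the gas phase, the energies are electronic, and a barrier counts from the minimum at the reactant end of the path. From 12.4 kcal/mol to 16.6 kcal/mol run the middle eight tenths of the card's barriers; their median, 14.5 kcal/mol, is what the card estimates for this reaction. With each member left out in turn, the median of the others misses its barrier by 1.1 kcal/mol on the mean and comes within two kcal/mol for 77% of them. This reaction's barrier from the calculation itself is 15.5 kcal/mol. Against the card's middle eight tenths this barrier lies inside the span. At 1.0 kcal/mol too low, the estimate's miss is about as large as the card's mean error of 1.1 kcal/mol. At the saddle point, O7-C1: between 1.67 Å and 1.78 Å in eight of ten of the card's reactions, 1.75 Å in their median, which is the estimate, 1.69 Å in the calculation, 0.06 Å apart; O3-C1: between 1.68 Å and 1.80 Å in eight of ten of the card's reactions, 1.76 Å in their median, which is the estimate, 1.69 Å in the calculation, 0.07 Å apart. The saddle point is central, judged by how far the bond changes have come.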